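`CCC[C:2]#[N+:8][S-:3].c1cc([C:5]#[CH:1])co1>>CCC[c:2]1[n:8][s:3][c:5](-c2ccoc2)[cH:1]1`

`Fc1ccccc1[C:2]#[N+:8][S-:3].c1cc([C:5]#[CH:1])co1>>Fc1ccccc1-[c:2]1[n:8][s:3][c:5](-c2ccoc2)[cH:1]1`

Taken from left to right as drawn, the one reaction is a 1,3-dipolar cycloaddition of a nitrile sulfide to an alkyne and so is the other.

Both reactions start from the same alkyne, a furan ring carrying a terminal triple bond, and in both the other partner is a nitrile sulfide with the chain C2, N8, S3, sulfur at its end. In the alkyne, C5 is the carbon attached to the furan and C1 is the terminal carbon, with one hydrogen on it. On the right-hand side of each reaction stands a single molecule, an isothiazole with a furan ring attached. The isothiazole is a new five-membered ring of three carbons, one nitrogen and one sulfur. Reading round it gives C2, N8, S3, C5, C1 and back to C2. Two bonds form, the same two in both reactions: C2-C1 and S3-C5. As drawn, no link between the labelled atoms is gone: C2-N8 and C1-C5, triple bonds on the left-hand side, are ring bonds on the right-hand side.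

The one group that changes is the substituent on C2. In the propyl member it is a straight three-carbon chain; in the 2-fluorophenyl member it is a benzene ring bearing a fluorine. On both sides of each reaction this group sits directly on C2, an atom whose bonds change. The fluorine of the 2-fluorophenyl member stands on the ring carbon next to the one bonded to C2.

A reaction energy is, for both members, the difference between the separate, relaxed molecules of the two sides, left-hand side subtracted from right-hand side; reactants and products keep the structures optimised at B3LYP-D3(BJ)/def2-SVP, at whichever level their energy is computed; reaction energies are ranked with their signs, the more negative being the lower, and not ranked at 1.0 kcal/mol or less apart; gas phase and electronic energy are common to the four reaction energies.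

The propyl member's reaction energy at B3LYP-D3(BJ)/def2-SVP amounts to -80.2 kcal/mol, the 2-fluorophenyl member's to -81.5 kcal/mol; the difference comes to 1.3 kcal/mol, and the lower value belongs to the 2-fluorophenyl member.

The propyl member has a reaction energy of -77.3 kcal/mol at B3LYP-D3(BJ)/def2-TZVP, the 2-fluorophenyl member one of -78.1 kcal/mol; the two differ by 0.8 kcal/mol: too close to call.

Subtracting the propyl member's reaction energy from the 2-fluorophenyl member's gives the energy of a formal exchange: the 2-fluorophenyl member's reaction forwards, the propyl member's backwards.

The shifts from B3LYP-D3(BJ)/def2-SVP to B3LYP-D3(BJ)/def2-TZVP are +2.9 kcal/mol (the propyl member) and +3.4 kcal/mol (the 2-fluorophenyl member); the difference was -1.3 kcal/mol and becomes -0.8 kcal/mol: a change of 0.5 kcal/mol.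

For this class the count runs over 363 pairs, which draw on 281 reactions: the median shift of a reaction energy is 2.7 kcal/mol in size, the median change of a difference 0.3 kcal/mol; eight in ten differences change by 0.7 kcal/mol or less; of 186 pairs with a lower member at B3LYP-D3(BJ)/def2-SVP, that member is still the lower at B3LYP-D3(BJ)/def2-TZVP in 179, the other one in none, and the call is too close in 7; this pair was itself counted.

Given a further pair from this class, take the difference as it stands at B3LYP-D3(BJ)/def2-SVP and use that value at B3LYP-D3(BJ)/def2-TZVP: eight pairs out of ten stay within 0.7 kcal/mol; in 179 of the 186 ranked pairs the lower member stays the same; the 0.3 kcal/mol of a difference compares with 2.7 kcal/mol for a reaction energy on its own: at least double; the counts compare one setting with the other and give no verdict on either level.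

Held against that rule, this pair's difference changes by 0.5 kcal/mol, within the rule's 0.7 kcal/mol; the 2-fluorophenyl member lies lower at B3LYP-D3(BJ)/def2-SVP, while at B3LYP-D3(BJ)/def2-TZVP no lower member can be named.

How often such an estimate holds was counted on some computed cases of the class; for further cases it may hold less often.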